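Before any calculation, what stands in the drawn structures? In `[O-:2][N+:8]#[C:3]Br` the bromine sits on C3, C3 is bound to N8, and N8 carries O2. In `CO[C:4]1=[CH:6]CCCC1=O` a six-membered ring holds the double bond C4-C6. C4 carries the methoxy group and is joined directly to the ring carbonyl carbon. C6, at the other end of that double bond, carries one hydrogen and is joined to a ring methylene. So the two ends of the double bond differ, and the other molecule also brings two different ends to the encounter.

Which atom meets which? Two pairings are possible. On path 1, C3-C4 forms and O2-C6 forms: `Br[C:3]#[N+:8][O-:2].CO[C:4]1=[CH:6]CCCC1=O>>CO[C@:4]12C(=O)CCC[C@H:6]1[O:2][N:8]=[C:3]2Br`. On path 2, C3-C6 forms and O2-C4 forms: `Br[C:3]#[N+:8][O-:2].CO[C:4]1=[CH:6]CCCC1=O>>CO[C@@:4]12C(=O)CCC[C@@H:6]1[C:3](Br)=[N:8][O:2]2`. In each case C4-C6 drops to a single bond and C3-N8 drops from a triple to a double bond. In each case, too, the reacting atoms form a ring of five atoms at the transition state. The two products differ in what is newly bound to C4: the carbon C3 on path 1, the oxygen O2 on path 2.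

The drawings alone give no barrier for either pairing. What would one expect from them? The forecaster reasoned that the carbonyl would pull density out of the double bond and that the methoxy group would push it back in. It reasoned that both effects would gather the frontier-orbital amplitude on C6. The bromine on C3 was thought to lower the empty orbital of its molecule. The forecaster expected that the filled orbital of the double bond would meet that empty orbital, and that this would pair C6 with C3. That pairing would leave O2 to close onto C4 on path 2. The forecaster argued that C3 with its bromine would meet resistance at C4 on path 1, and that the slender O2 should reach that atom with ease on path 2. The forecaster expected that path 2 would have the lower barrier, and that the margin would be clear.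

Before any energy can be weighed, its terms must be fixed: what follows is electronic energy at ωB97M-V/def2-TZVP on geometries from B3LYP-D3(BJ)/def2-SVP in the gas phase wherever nothing else is named, with each barrier counted from the separated molecules. On the order of the two paths, the blind forecast that path 2 would have the lower barrier holds: the barrier in electronic energy above the separated molecules at ωB97M-V/def2-TZVP//B3LYP-D3(BJ)/def2-SVP in the gas phase on path 1, 12.2 kcal/mol, is higher than that on path 2, 7.5 kcal/mol. The blind forecast of 3.0 kcal/mol for the gap by which path 2 would lie below the other, both barriers taken in electronic energy above the separated molecules at ωB97M-V/def2-TZVP//B3LYP-D3(BJ)/def2-SVP in the gas phase, came out 1.7 kcal/mol too small, which counts as a hit.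

Two heights alone leave a sceptic asking. What do the saddle points look like? Path 1 reaches its transition state with lengths of 2.24 Å for C3-C4 and 2.25 Å for O2-C6 at the transition state of path 1. Path 2 comes to its own with lengths of 2.30 Å for C3-C6 and 2.69 Å for O2-C4 at the transition state of path 2.

Where does this leave the pair? Path 2 is favoured over path 1, of the paths computed. In figures, the barrier in electronic energy above the separated molecules at ωB97M-V/def2-TZVP//B3LYP-D3(BJ)/def2-SVP in the gas phase of path 1 lies 4.7 kcal/mol above that of path 2.

A sceptic asks next what the barriers look like at the level used for the geometries. The barrier in electronic energy above the separated molecules at B3LYP-D3(BJ)/def2-SVP in the gas phase on path 2, 0.4 kcal/mol, is lower than that on path 1, 7.0 kcal/mol. The next question concerns the products, measured against the starting molecules. The reaction energy in electronic energy between the separate, relaxed molecules of the two sides at ωB97M-V/def2-TZVP//B3LYP-D3(BJ)/def2-SVP in the gas phase on path 2, -58.5 kcal/mol, is lower than that on path 1, -48.8 kcal/mol.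

The transition states call for a measure of their own: the bond orders are of Wiberg's kind, in the IAO basis, at B3LYP-D3(BJ)/def2-SVP. Where do they sit on the way from the starting molecules to the products? The transition state is early in both paths. Do the two forming bonds keep pace with each other? Here the synchronicity at the transition state of path 1, 1.00, is larger than that at the transition state of path 2, 0.59. And how far have they come on average? The mean share of their change in bond order that the two forming bonds have made at the transition state of path 2, 16%, is smaller than that at the transition state of path 1, 27%.

Does the mean share of change in bond order go along with the barrier in this pair?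

In this pair the lower barrier in electronic energy above the separated molecules at ωB97M-V/def2-TZVP//B3LYP-D3(BJ)/def2-SVP in the gas phase goes with the smaller mean share of their change in bond order that the two forming bonds have made at the transition state.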